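The isobutyl member: `[N-:8]=[N+:4]=[O:3].CC(C)C[CH:6]=[C:1](C)C>>CC(C)C[C@@H:6]1[O:3][N:4]=[N:8][C:1]1(C)C`. The dimethoxymethyl member: `[N-:8]=[N+:4]=[O:3].COC(OC)[CH:6]=[C:1](C)C>>COC(OC)[C@H:6]1[O:3][N:4]=[N:8][C:1]1(C)C`.

Taken from left to right as drawn, the one reaction is a 1,3-dipolar cycloaddition of nitrous oxide to an alkene and so is the other.

Both members start from the same partner, nitrous oxide, drawn as the chain O3, N4, N8 with N4 in the middle, and both alkenes have the same core: C6 is double-bonded to C1, and C1 carries two methyl groups. The left-hand side of each reaction holds these two separate molecules. The right-hand side holds one molecule, with a ring of five atoms: O3, N4, N8, C1 and C6 in that sequence. Two bonds form, the same two in both members: O3-C6 and N8-C1. O3-N4 drops to a single bond, and C6-C1 drops to a single bond. The formal charges drawn on N4 and N8 are absent from the right-hand side. The one change between the members is the group on C6. In the isobutyl member it is an isobutyl group, attached through its methylene carbon; in the dimethoxymethyl member it is a dimethoxymethyl group, attached through the carbon that bears both methoxy groups. On each side of each reaction the group sits directly on an atom whose bonds change: on the left on the alkene carbon C6, on the right on the ring carbon C6, which is bonded to O3 and C1.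

Both reaction energies are defined alike: the difference between the separate, relaxed molecules of the two sides, with the left-hand side subtracted; in the solvent model no structure is relaxed again: reactants and products stand as optimised in the gas phase; two reaction energies within 1.0 kcal/mol of each other are too close to call; otherwise the more negative one is named as the lower; the reaction energies compared are electronic ones, from the single level B3LYP-D3(BJ)/def2-SVP.

In the gas phase, -8.7 kcal/mol is computed as the reaction energy of the isobutyl member, -10.9 kcal/mol as that of the dimethoxymethyl member: the dimethoxymethyl member is lower in reaction energy by 2.2 kcal/mol.

Taken in a conductor-like polarizable continuum model of acetonitrile, the reaction energy is -11.4 kcal/mol in the isobutyl member's case and -12.7 kcal/mol in the dimethoxymethyl member's; the difference comes to 1.3 kcal/mol, and the lower value belongs to the dimethoxymethyl member.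

Run the dimethoxymethyl member's reaction forwards and the isobutyl member's backwards, on paper: the energy of that exchange is the dimethoxymethyl member's reaction energy less the isobutyl member's.

The step from the gas phase to the conductor-like model of acetonitrile changes the reaction energy of the isobutyl member by -2.7 kcal/mol and that of the dimethoxymethyl member by -1.8 kcal/mol; the difference reads -2.2 kcal/mol in the gas phase and -1.3 kcal/mol in the conductor-like model of acetonitrile and so changes by 0.9 kcal/mol.

For 104 pairs from 119 reactions of the class, the median sizes are 1.8 kcal/mol for the shift of a reaction energy and 0.6 kcal/mol for the change of a difference; in eight pairs out of ten the change stays at 1.3 kcal/mol or less; of 76 pairs with a lower member in the gas phase, that member is still the lower in the conductor-like model of acetonitrile in 65, the other one in 1, and the call is too close in 10; that count includes this pair.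

On a further pair from this class, estimate the difference in the conductor-like model of acetonitrile by the one in the gas phase; eight times out of ten the two lie within 1.3 kcal/mol; the ranking is kept in 65 of 76 ranked pairs; for a single reaction energy the median shift is 1.8 kcal/mol, two times the difference's 0.6 kcal/mol or more; the 1.3 kcal/mol reflects how the differences scatter, not how accurate the continuum model is.

Held against that rule, this pair's difference changes by 0.9 kcal/mol, within the rule's 1.3 kcal/mol; and the dimethoxymethyl member keeps the lower reaction energy from the gas phase to the conductor-like model of acetonitrile.

How often such an estimate holds was counted on some computed cases of the class; for further cases it may hold less often.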